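Question: for the step `C=[CH:7][C@@H:9](O)[C:4](C)=[C:3]=O>>C=[CH:7][C:3](=O)/[C:4](C)=[CH:9]\O`, what would one forecast from the structures alone for the barrier, the lengths of the two changing bonds and the position of the transition state, and how does each forecast compare with the calculation?

On seeing the structures, the forecaster thought of an intramolecular shift of the vinyl group along the ketene skeleton. The drawn structures give the frame for this. In the reactant `C=[CH:7][C@@H:9](O)[C:4](C)=[C:3]=O`, C7 of the vinyl group is bonded to C9, the carbon that bears the hydroxyl group. C9 is bonded to C4, which bears the methyl group. C4 is doubly bonded to the ketene carbon C3. In the product `C=[CH:7][C:3](=O)/[C:4](C)=[CH:9]\O`, C7 is bonded to C3, which is now a ketone carbon. Between the two pictures C9-C7 breaks and C3-C7 forms. C3-C4 drops to a single bond, and C4-C9 rises to a double bond. The reacting atoms C3, C4, C9 and C7 make up a ring of four atoms at the transition state.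

The forecaster reasoned that such a four-membered arrangement would normally be costly. It reasoned that two features should ease it. The forecaster thought that the ketene carbon is strongly electrophilic, so that C7 could begin to bond to C3 while its bond to C9 was still largely intact. The forecaster argued that the hydroxyl group would donate toward C9 as the migrating carbon departs, and that the methyl group would add some further donation. The barrier was therefore expected to be eased against that of an unassisted four-centre shift, though the forecaster thought that a carbon bound to two centres at once would keep a cost. On the geometry, the forecaster reasoned that a full single bond has to be given up and that two unsaturated carbons must approach closely. It therefore expected the breaking bond to be somewhat stretched and the forming bond to be long still, and it guessed a central transition state.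

Now the calculation, beginning with the geometry of the four-membered ring. The saddle point shows lengths of 1.95 Å for C9-C7 and 1.72 Å for C3-C7 at the transition state. For what follows, by bond order is meant the Wiberg bond order in the IAO basis, by charge the IAO charge, at B3LYP-D3(BJ)/def2-SVP on the data set's geometries. The calculation gives a C9-C7 bond order of 0.48 at the transition state and a C3-C7 bond order of 0.65. On how far each has changed: C9-C7 has made 52% of its change in bond order, and C3-C7 has made 62% of its change in bond order. The other two bonds of the ring show a C3-C4 bond order of 1.43 and a C4-C9 bond order of 1.11. The charges that the calculation gives on three of the ring atoms are -0.21 e on C7, 0.33 e on C3 and 0.20 e on C9.

The remaining question is how high the saddle point stands. For the energies, energies are given in electronic energy at B3LYP-D3/TZVP in the gas phase, unless something else is named, and a barrier is counted from the reactant as the data set optimised it on its own. The RGD1 data set gives the energies, at B3LYP-D3/TZVP; ours, on the set's geometries, are the bond orders and charges, at B3LYP-D3(BJ)/def2-SVP; the set assigned the saddle point to this reaction with a trained classifier, and it reports no path followed from it at a DFT level. The data set lists this step in the opposite direction: the side told here as the reactant is the one that it lists as the product, and the barrier told here is counted from the data set's own energies of the saddle point and of that side. The calculation gives a barrier in electronic energy at B3LYP-D3/TZVP in the gas phase (above the reactant as the data set optimised it on its own) that comes to 53.2 kcal/mol. Between the two sides it gives a -21.7 kcal/mol reaction energy in electronic energy at B3LYP-D3/TZVP in the gas phase (between the molecules of the two sides, each as the data set optimised it on its own). For the back reaction it gives a reverse barrier of 74.9 kcal/mol in electronic energy at B3LYP-D3/TZVP in the gas phase (above the product as the data set optimised it on its own).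

The verdicts can now be taken item by item. On the position of the saddle point: the blind forecast that the transition state would be central holds: the saddle point is central. On the breaking bond: the blind forecast of 2.05 Å for C9-C7 at the transition state came out 0.10 Å too long, which counts as a hit. On the forming bond: the forecast of 2.20 Å for C3-C7 came out 0.48 Å too long. On the height of the saddle point: the blind forecast of 31.0 kcal/mol for the barrier in electronic energy at B3LYP-D3/TZVP in the gas phase (above the reactant as the data set optimised it on its own) came out 22.2 kcal/mol too low.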